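Start with what sits on the reacting atoms, as drawn: `[BH3-:8][NH3+:4].N#Cc1cccc(C[CH:3]=[O:6])c1>>[BH2:8][NH2:4].N#Cc1cccc(C[CH2:3][OH:6])c1`. The step drawn here, read from left to right, is a transfer of two hydrogens from an amine borane to a carbonyl group.

On the left, `[BH3-:8][NH3+:4]` is a two-atom core: B8 and N4 are joined by a single bond, with a formal negative charge on B8 and a formal positive charge on N4. Each of those two atoms carries three hydrogens and nothing else, and this molecule has no carbon at all. H8 is one of the three on B8, H4 one of the three on N4. The other four hydrogens stay where they are as drawn.

The partner `N#Cc1cccc(C[CH:3]=[O:6])c1` has C3 as its carbonyl carbon, double-bonded to O6. C3 carries one hydrogen, so this is an aldehyde, and its remaining bond goes to a methylene group. O6 has no other substituent. That methylene group links to a benzene ring. The ring is six-membered, with the cyano group meta to the methylene group. None of the bonds of the ring or the cyano group changes.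

Two bonds form and two break. H4-N4 breaks and H4-O6 forms, so H4 passes from nitrogen to oxygen. B8-H8 breaks and H8-C3 forms, so H8 passes from boron to carbon. C3-O6 drops to a single bond.

New in `N#Cc1cccc(C[CH2:3][OH:6])c1`: C3 bears the former H8 beside its old hydrogen, and O6 bears the former H4, which makes this a primary alcohol. On the other side stands `[BH2:8][NH2:4]`: B8 and N4 each bear two hydrogens and stay joined, with both formal charges gone.

Electronic energies in the gas phase, barriers from the complex of the two partners; both levels on geometries from B3LYP-D3(BJ)/def2-SVP. The barriers here count from the complex to which the two molecules first bind: at B3LYP-D3(BJ)/def2-SVP it lies 14.4 kcal/mol below them, and from them the barrier would read -6.0 kcal/mol, a negative number. Keep basis-set superposition in mind: with a double-zeta basis, partners that sit close use each other's basis functions, so the complex and the saddle point both come out a few kcal/mol too low relative to the separated molecules. Between B3LYP-D3(BJ)/def2-SVP and ωB97M-V/def2-TZVP this step's barrier moves by +4.4 kcal/mol: from 8.4 kcal/mol to 12.8 kcal/mol. That move has a median of +3.4 kcal/mol in its class (155 steps computed alike) and runs from +2.4 kcal/mol to +4.3 kcal/mol in eight of ten: this step lies over the upper end of that span. A next step of this class computed alike: its barrier at B3LYP-D3(BJ)/def2-SVP plus the class's median, give or take 1.0 kcal/mol, is what to expect at ωB97M-V/def2-TZVP: it held in eight of ten or more of these steps. For this step too the sum came within the allowance: 11.8 kcal/mol, 1.0 kcal/mol from its barrier at ωB97M-V/def2-TZVP; the allowance is the longer of the span's two sides, so a step beyond the span's nearer end can still lie within the allowance; with nothing added the two barriers lie 4.4 kcal/mol apart; this step is itself among the 155 steps counted.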